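The diene `[CH2:9]=[CH:1][C:2](=[CH2:5])C` carries a methyl group on C2, one of its two inner carbons; C1, the other inner carbon, bears only hydrogen, and both ends, C9 and C5, are methylene carbons. In the partner `CN1C(=O)[CH:7]=[CH:4]C1=O` the double bond C7-C4 lies inside a five-membered ring, and each of its two carbons is bonded to a carbonyl carbon of the imide, whose nitrogen holds a methyl group. The labelled equation is `C[C:2]([CH:1]=[CH2:9])=[CH2:5].CN1C(=O)[CH:7]=[CH:4]C1=O>>CN1C(=O)[C@@H:7]2[CH2:9][CH:1]=[C:2](C)[CH2:5][C@@H:4]2C1=O`. Read from these drawings, C9-C7 forms and C5-C4 forms. C9-C1 drops to a single bond, C2-C5 drops to a single bond, C7-C4 drops to a single bond, and C1-C2 rises to a double bond. The product `C[C:2]1=[CH:1][CH2:9][C@H:7]2C(=O)N(C)C(=O)[C@H:4]2[CH2:5]1` thus holds a new six-membered carbocycle joined to the imide ring along C7-C4.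

At the saddle point the reacting atoms form a ring of six, and the located arrangement is the exo one. All stationary points were optimised at B3LYP-D3(BJ)/def2-SVP; any further level enters as a single point on those geometries. How high is the barrier, and how does its value depend on the level chosen? On conventions, energies are given in electronic energy at B3LYP-D3(BJ)/def2-SVP in the gas phase, unless something else is named, and a barrier is counted from the separated molecules. For the approach of the two molecules the calculation yields an 8.8 kcal/mol barrier in electronic energy above the separated molecules at B3LYP-D3(BJ)/def2-SVP in the gas phase, and the ring closure comes with a -49.2 kcal/mol reaction energy in electronic energy between the separate, relaxed molecules of the two sides at B3LYP-D3(BJ)/def2-SVP in the gas phase.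

What do the two further single points return for the same step? The evaluation taken up next has a 14.8 kcal/mol barrier in electronic energy above the separated molecules at M06-2X/def2-TZVP//B3LYP-D3(BJ)/def2-SVP in the gas phase. Stated as a difference, in electronic energy in the gas phase, the change from B3LYP-D3(BJ)/def2-SVP to M06-2X/def2-TZVP//B3LYP-D3(BJ)/def2-SVP raises the barrier, counted from the separated molecules, by 6.0 kcal/mol. Its companion value for the whole step is a -47.6 kcal/mol reaction energy in electronic energy between the separate, relaxed molecules of the two sides at M06-2X/def2-TZVP//B3LYP-D3(BJ)/def2-SVP in the gas phase. The remaining evaluation in turn affords a 9.5 kcal/mol barrier in electronic energy above the separated molecules at PBE0-D3(BJ)/def2-TZVP//B3LYP-D3(BJ)/def2-SVP in the gas phase, beside a -53.1 kcal/mol reaction energy in electronic energy between the separate, relaxed molecules of the two sides at PBE0-D3(BJ)/def2-TZVP//B3LYP-D3(BJ)/def2-SVP in the gas phase. For this last pair of levels, in electronic energy in the gas phase, the change from B3LYP-D3(BJ)/def2-SVP to PBE0-D3(BJ)/def2-TZVP//B3LYP-D3(BJ)/def2-SVP moves the barrier, counted from the separated molecules, by 0.7 kcal/mol, which counts as about the same.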